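In `C[C:4](=[C:1]=O)/[CH:6]=[CH:9]\O` the carbon C4 bears a methyl group and is doubly bonded to C1, which in turn is doubly bonded to an oxygen atom. C4 is also singly bonded to C6, and C6 is doubly bonded to C9, the carbon that carries the hydroxyl group. C1 and C9 are thus the two ends of a chain of four carbon atoms, C1, C4, C6 and C9. In the product `C[C:4]1=[CH:6][C@@H:9](O)[C:1]1=O` these two ends are joined. The new bond C9-C1 forms and closes a ring of four carbon atoms. As drawn, C4-C1 drops to a single bond, C4-C6 rises to a double bond, and C9-C6 drops to a single bond. C1 keeps its double bond to oxygen, C9 keeps its hydroxyl group and becomes a stereocentre, and the methyl group stays on C4. At the saddle point the reacting atoms form a ring of four atoms.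

The saddle point and the minima on both sides were optimised at B3LYP-D3(BJ)/def2-SVP, and every other level is a single point on those geometries. Two things are open. How high is the barrier of this ring closure? By how much does the number move when the level is changed? As for the convention, barriers are counted from the minimum at the reactant end of the path; unless something else is named they are given in electronic energy, in the gas phase, at B3LYP-D3(BJ)/def2-SVP. At the level of the geometries, the calculation gives a barrier of 39.1 kcal/mol in electronic energy above the minimum at the reactant end of the path at B3LYP-D3(BJ)/def2-SVP in the gas phase. For the ends of the path it gives a reaction energy of 5.2 kcal/mol in electronic energy between the minima at the two ends of the path at B3LYP-D3(BJ)/def2-SVP in the gas phase.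

The same functional without its dispersion term comes next. Here the calculation gives a barrier of 39.2 kcal/mol in electronic energy above the minimum at the reactant end of the path at B3LYP/def2-SVP//B3LYP-D3(BJ)/def2-SVP in the gas phase. According to the calculation, going from B3LYP-D3(BJ)/def2-SVP to B3LYP/def2-SVP//B3LYP-D3(BJ)/def2-SVP, in electronic energy in the gas phase, moves the barrier, counted from the minimum at the reactant end of the path, by 0.1 kcal/mol, which counts as about the same. The ring closure then comes out with a reaction energy of 4.8 kcal/mol in electronic energy between the minima at the two ends of the path at B3LYP/def2-SVP//B3LYP-D3(BJ)/def2-SVP in the gas phase.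

The remaining level changes both the functional and the basis set. For the ring closure the calculation gives a barrier of 40.8 kcal/mol in electronic energy above the minimum at the reactant end of the path at M06-2X/def2-TZVP//B3LYP-D3(BJ)/def2-SVP in the gas phase. Between the open chain and the ring it gives a reaction energy of 3.4 kcal/mol in electronic energy between the minima at the two ends of the path at M06-2X/def2-TZVP//B3LYP-D3(BJ)/def2-SVP in the gas phase. Against the level of the geometries, going from B3LYP-D3(BJ)/def2-SVP to M06-2X/def2-TZVP//B3LYP-D3(BJ)/def2-SVP, in electronic energy in the gas phase, raises the barrier, counted from the minimum at the reactant end of the path, by 1.7 kcal/mol.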